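`C=C[C:2]#[N+:1][O-:8].CC(C)(C)[C:3]#[CH:7]>>C=C[c:2]1[n:1][o:8][cH:7][c:3]1C(C)(C)C` is the tert-butyl member; `C=C[C:2]#[N+:1][O-:8].COB(OC)[C:3]#[CH:7]>>C=C[c:2]1[n:1][o:8][cH:7][c:3]1B(OC)OC` is the dimethoxyboryl member. The two reactions shown share their class: either one, taken from left to right as drawn, is a 1,3-dipolar cycloaddition of a nitrile oxide to an alkyne.

Same in both: the left-hand side holds one nitrile oxide, with a vinyl group on C2, a triple bond from C2 to N1, and O8 on N1, N1 carrying a formal positive charge and O8 a formal negative charge. Its partner in each member is a terminal alkyne, C3 triple-bonded to C7, with a hydrogen on C7. The right-hand side of each member is one molecule built on a five-membered ring, running C2, N1, O8, C7, C3 and back to C2. Two bonds are new there: C2-C3 forms and O8-C7 forms. C2-N1 and C3-C7, drawn triple on the left-hand side, are bonds of the ring on the right-hand side, and no pair of atoms comes apart. The one change from member to member is the group on C3. In the tert-butyl member, C3 carries a carbon with three methyl groups; in the dimethoxyboryl member, it carries a boron with two methoxy groups. On the left-hand side this group sits directly on C3, an alkyne carbon whose bonds change. On the right-hand side it sits on that same atom, now a ring atom between C2 and C7.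

Only the kind of energy changes; level and medium stay B3LYP-D3(BJ)/def2-SVP and the gas phase; lower means more negative or less positive, and a lower member is named only where the two differ by more than 1.0 kcal/mol; reactants and products keep the structures optimised at B3LYP-D3(BJ)/def2-SVP, where their harmonic frequencies are computed as well; for both members the reaction energy is taken between the separate, relaxed molecules of the two sides, right-hand side less left-hand side; the conditions behind a free energy are an ideal gas at 1 atm for each molecule, and 298.15 K; where two molecules become one, the free motion of two is traded for vibration in one, and the entropy so lost puts the reaction energy in free energy above the electronic one. The reaction energies in electronic energy are -77.1 kcal/mol (the tert-butyl member) and -76.6 kcal/mol (the dimethoxyboryl member); the two differ by 0.5 kcal/mol: too close to call. In free energy the reaction energy of the tert-butyl member is -59.2 kcal/mol and that of the dimethoxyboryl member -57.4 kcal/mol: a difference of 1.8 kcal/mol, and the tert-butyl member lies lower. Subtracting the tert-butyl member's reaction energy from the dimethoxyboryl member's gives the energy of a formal exchange: the dimethoxyboryl member's reaction forwards, the tert-butyl member's backwards. Between electronic energy and free energy the shifts in reaction energy are +17.9 kcal/mol for the tert-butyl member, +19.2 kcal/mol for the dimethoxyboryl member; the difference was +0.5 kcal/mol and becomes +1.8 kcal/mol: a change of 1.3 kcal/mol. For 245 counted pairs from 172 reactions of the class, this change of the kind of energy shifts a reaction energy by 17.8 kcal/mol and the difference within a pair by 0.7 kcal/mol, median sizes; in eight pairs out of ten the difference changes by at most 1.3 kcal/mol; a lower member can be named in electronic energy in 156 pairs: in free energy the same member is lower in 143, the other in none, and the call is too close in 13; the pairs counted for the class include this pair. On a further pair from this class, the difference in free energy can be put equal to the one in electronic energy, a rule that is off by 1.3 kcal/mol or less eight times out of ten; the lower member stays the lower in 143 of 156 pairs that can be ranked; for a single reaction energy the median shift is 17.8 kcal/mol: at least twice a difference's 0.7 kcal/mol; agreement between the two settings is counted; the accuracy of the harmonic treatment is a separate matter. This pair's own difference changes by 1.3 kcal/mol between the two settings, within the rule's 1.3 kcal/mol; the call is too close in electronic energy; in free energy the lower reaction energy belongs to the tert-butyl member.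

How often such an estimate holds was counted on some computed cases of the class; for further cases it may hold less often.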